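Which way does this ring lose carbon dioxide, towards the Z-alkene or towards the E-alkene, and how high is the barrier on each path?

Start with what the drawing gives you. The first starting structure is `C[C@H:6]1[O:9][C:5](=O)[CH2:8][CH:2]=[C:4]1c1cccc(C#N)c1`, and its ring has six members. Now go round it with the labels. C6 carries a methyl group and a hydrogen and is bonded to the ring oxygen O9. O9 is bonded to C5, the carbonyl carbon of the ester group. C5 is bonded to the methylene carbon C8, and C8 is bonded to C2. C2 is joined by a double bond to C4, which carries the aryl ring with its cyano group and is bonded back to C6. The second starting structure, `C[C@@H:6]1[O:9][C:5](=O)[CH2:8][CH:2]=[C:4]1c1cccc(C#N)c1`, has the same connections and carries the mirror-image configuration at C6. The two structures are mirror images, and the hand drawn is arbitrary: either enantiomer can take either path.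

The bond changes are shared by both paths. C8-C5 breaks, C6-O9 breaks, O9-C5 rises to a double bond, and carbon dioxide leaves. In the remaining chain, C8-C2 rises to a double bond, C4-C6 rises to a double bond and C2-C4 drops to a single bond. The paths go by the name of the alkene they give. The path drawn from the first structure leads to `C=C/C(=C/C)c1cccc(C#N)c1`, the Z-alkene, with the methyl group and the aryl ring cis. The path drawn from the second leads to `C=C/C(=C\C)c1cccc(C#N)c1`, the E-alkene, with the two trans.

The forecaster expected that all the difference would lie in where the methyl group on C6 would point at the transition state. The forecaster reasoned that a pseudoequatorial methyl group would eclipse the aryl ring on C4. The forecaster reasoned that a pseudoaxial methyl group would avoid this and would swing away from the aryl ring to give the E-alkene. The pseudoequatorial methyl group should stay pressed against the aryl ring and deliver the Z-alkene. The forecaster thought that the aryl ring would then have to twist out of conjugation with the diene. The forecaster expected that the E-alkene path would have the lower barrier. The forecaster judged that one cis contact between the methyl group and the aryl ring would make up the gap between the paths, and that twisting the aryl ring would relieve part of it.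

The level is ωB97M-V/def2-TZVP//B3LYP-D3(BJ)/def2-SVP in the gas phase and the energies are given in electronic energy, unless something else is named; a barrier is counted from the reactant at its lowest located minimum. On the order of the two barriers, the blind forecast that the E-alkene path would have the lower barrier does not hold: the barrier in electronic energy above the reactant at its lowest located minimum at ωB97M-V/def2-TZVP//B3LYP-D3(BJ)/def2-SVP in the gas phase on the E-alkene path, 50.4 kcal/mol, is higher than that on the Z-alkene path, 42.5 kcal/mol. The blind forecast of 2.5 kcal/mol for the gap by which the E-alkene path would lie below the other, both barriers taken in electronic energy above the reactant at its lowest located minimum at ωB97M-V/def2-TZVP//B3LYP-D3(BJ)/def2-SVP in the gas phase, came out 10.4 kcal/mol too large. The Z-alkene path is favoured over the E-alkene path, of the paths computed, and the barrier in electronic energy above the reactant at its lowest located minimum at ωB97M-V/def2-TZVP//B3LYP-D3(BJ)/def2-SVP in the gas phase of the Z-alkene path lies 7.9 kcal/mol below that of the E-alkene path.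

Now to the saddle points themselves and the two bonds that break. The optimised structure on the Z-alkene path shows 1.77 Å for C8-C5 and 2.20 Å for C6-O9 at the Z-alkene transition state. The E-alkene path shows 1.81 Å for C8-C5 and 2.20 Å for C6-O9 at the E-alkene transition state. The bond orders are of Wiberg's kind, in the IAO basis, at B3LYP-D3(BJ)/def2-SVP. Measured that way, at the Z-alkene transition state, C6-O9 is further along than C8-C5, and at the E-alkene transition state, C8-C5 is less advanced than C6-O9. The transition state is central in both paths. Set side by side, the two paths are about the same in the C6-O9 distance, the share of its change in bond order that C8-C5 has made and the share of its change in bond order that C6-O9 has made, all at the transition state. The carbon-carbon bond gives a contrast in length: C8-C5 at the E-alkene transition state, 1.81 Å, is longer than that bond at the Z-alkene transition state, 1.77 Å.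

The product side comes next: the reaction energy in electronic energy between the separate, relaxed molecules of the two sides at ωB97M-V/def2-TZVP//B3LYP-D3(BJ)/def2-SVP in the gas phase on the Z-alkene path, 3.1 kcal/mol, is lower than that on the E-alkene path, 4.4 kcal/mol. The same pair of saddle points can be read once more: the barrier in electronic energy above the reactant at its lowest located minimum at B3LYP-D3(BJ)/def2-SVP in the gas phase on the Z-alkene path, 37.1 kcal/mol, is lower than that on the E-alkene path, 44.5 kcal/mol.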